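Two reactions stand side by side, the chloro member `Cl[C:3]([CH:10]=[C:2]=[O:7])=[O:1].C[Si](C)(C)C[CH:9]=[O:8]>>C[Si](C)(C)C[C@H:9]1[O:1][C:3](Cl)=[CH:10][C:2](=[O:7])[O:8]1` and the methyl member `C[C:3](=[O:1])[CH:10]=[C:2]=[O:7].C[Si](C)(C)C[CH:9]=[O:8]>>C[Si](C)(C)C[C@H:9]1[O:1][C:3](C)=[CH:10][C:2](=[O:7])[O:8]1`. Taken from left to right as drawn, the one reaction is a [4+2] cycloaddition of an alpha-oxoketene with a carbonyl compound to a 1,3-dioxin-4-one and so is the other.

Both reactions have the same aldehyde on the left-hand side: C9 carries one hydrogen and a trimethylsilylmethyl group and is double-bonded to O8. Beside it stands an alpha-oxoketene, in which C2 is double-bonded to O7 and to C10, and C10 is singly bonded to C3, the carbonyl carbon that bears O1. The right-hand side of each reaction is a single molecule with a six-membered ring. That ring runs O1, C3, C10, C2, O8, C9 and back to O1, and O7 stands outside it as the carbonyl oxygen on C2. The new bonds are O1-C9 and C2-O8. No bond breaks. C9-O8 drops to a single bond, O1-C3 drops to a single bond and C10-C2 drops to a single bond, while C3-C10 rises to a double bond. The one group that is changed is the substituent on C3: a chlorine atom in the chloro member, a methyl group in the methyl member. On both sides it sits on C3, an atom whose bonds to O1 and C10 change, and next to O1, which takes up a new bond; C2 and C9 lie further off.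

Neither the kind of energy nor the medium changes: each number is an electronic reaction energy in the gas phase; at neither level is a structure relaxed again: reactants and products stand as optimised at B3LYP-D3(BJ)/def2-SVP; right-hand side less left-hand side, taken between the separate, relaxed molecules of the two sides: that is either member's reaction energy; a difference of 1.0 kcal/mol or less is too close to call; above that, the lower reaction energy is the more negative or less positive one. At B3LYP-D3(BJ)/def2-SVP the reaction energy of the chloro member is -20.7 kcal/mol and that of the methyl member -33.5 kcal/mol, so that the methyl member lies 12.8 kcal/mol lower. For the reaction energy at B3LYP-D3(BJ)/def2-TZVP the calculation returns -13.2 kcal/mol for the chloro member and -25.5 kcal/mol for the methyl member, so that the methyl member lies 12.3 kcal/mol lower. Subtracting the chloro member's reaction energy from the methyl member's gives the energy of a formal exchange: the methyl member's reaction forwards, the chloro member's backwards. As the level changes, the chloro member's reaction energy shifts by +7.5 kcal/mol, the methyl member's by +8.0 kcal/mol; the difference was -12.8 kcal/mol and becomes -12.3 kcal/mol: a change of 0.5 kcal/mol. For 824 pairs from 468 reactions of the class, 0.5 kcal/mol is the median size of a difference's change, 7.5 kcal/mol that of a reaction energy's shift; in eight pairs out of ten the change is 1.0 kcal/mol or less; a lower member is named at B3LYP-D3(BJ)/def2-SVP in 551 pairs; at B3LYP-D3(BJ)/def2-TZVP that member stays lower in 502, gives way in none, and the call is too close in 49; this pair was itself counted. In the case of one more pair from this class, take the difference as it stands at B3LYP-D3(BJ)/def2-SVP and use that value at B3LYP-D3(BJ)/def2-TZVP: eight pairs out of ten stay within 1.0 kcal/mol; the ranking is kept in 502 of 551 ranked pairs; one reaction energy alone shifts by 7.5 kcal/mol in the median, at least double the 0.5 kcal/mol of a difference; the 1.0 kcal/mol reflects how the differences scatter, not how accurate either level is. This pair's own difference changes by 0.5 kcal/mol between the two settings, within the rule's 1.0 kcal/mol; the methyl member stays the lower member, at B3LYP-D3(BJ)/def2-SVP and at B3LYP-D3(BJ)/def2-TZVP.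

How often such an estimate holds was counted on some computed cases of the class; for further cases it may hold less often.

For steps of this kind the more reliable ωB97M-V/def2-TZVP puts the reaction energy about 6 kcal/mol lower than B3LYP-D3(BJ)/def2-TZVP does.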